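`N#[C:9][CH2:4][C:8](=O)[NH2:3]`

The bonds to be made and broken at N3, C8, C4 and C9 are read from this drawing: `N#[C:9][CH2:4][C:8](=O)[NH2:3]>>O=[C:8]=[CH2:4].N#[C:9][NH2:3]`. The bonds that change in this step: a carbon-nitrogen bond forms, a carbon-carbon bond breaks, a carbon-nitrogen bond breaks and a carbon-carbon single bond becomes a double bond; the members of its class, steps that start from one molecule, drawn from two public data sets and recomputed here, share this pattern. Membership goes by the changing bonds and by which of them share an atom, not by what else the molecule bears; the largest member has 10 non-hydrogen atoms.

The starting molecule, `N#[C:9][CH2:4][C:8]([NH2:3])=O`, is cyanoacetamide. Its methylene carbon, C4, bears two hydrogens and stands between the cyano carbon C9 and the amide carbonyl carbon C8. C8 bears the carbonyl oxygen and the amide nitrogen N3, and N3 bears two hydrogens. C9 is triply bonded to a nitrogen that carries no label. The reacting atoms make up an open chain, with N3 on C8, C8 on C4 and C4 on C9, and in the reactant N3 and C9 are its two unjoined ends. The new bond N3-C9 joins those ends, C4-C9 and N3-C8 break, and C8-C4 rises to a double bond. At the saddle point the reacting atoms N3, C8, C4 and C9 form a ring of four atoms. One molecule gives two: `[CH2:4]=[C:8]=O` is ketene, in which C8 now carries double bonds to both oxygen and C4, and `N#[C:9][NH2:3]` is cyanamide, in which N3 with its two hydrogens now sits on C9.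

Both barriers are electronic energies in the gas phase, counted from the minimum at the reactant end of the path, on geometries from B3LYP-D3(BJ)/def2-SVP. Between B3LYP/def2-SVP and B3LYP-D3(BJ)/def2-SVP this step's barrier moves by -0.3 kcal/mol: from 91.5 kcal/mol to 91.2 kcal/mol. Of its class 419 steps are computed alike: for them that move has a median of -0.5 kcal/mol, and eight of ten lie between -1.5 kcal/mol and +0.1 kcal/mol: this step lies inside that span. A small median move, -0.5 kcal/mol: the allowance is what to mind; the barrier at B3LYP-D3(BJ)/def2-SVP of a next step computed alike is estimated by its barrier at B3LYP/def2-SVP with the class's median added, give or take 1.0 kcal/mol: it held in eight of ten or more of these steps. Taken as it is, this step's barrier at B3LYP/def2-SVP misses the one at B3LYP-D3(BJ)/def2-SVP by 0.3 kcal/mol; adding the median gives 91.0 kcal/mol and leaves 0.2 kcal/mol: within the allowance. This step is itself among the 419 steps counted.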